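Here is the problem as it is set. We have the rearrangement `C=[C:6](O)[NH:7][N:3]=[CH2:8]>>C=[C:6](O)[N+:3](=[CH2:8])[NH-:7]`, one molecule on each side. How high is the barrier, and what is the reaction energy? For the convention, energies are given in electronic energy at B3LYP-D3/TZVP in the gas phase, unless something else is named, and a barrier is counted from the reactant as the data set optimised it on its own. The RGD1 data set gives the energies, at B3LYP-D3/TZVP; ours, on the set's geometries, are the bond orders and charges, at B3LYP-D3(BJ)/def2-SVP; the set assigned the saddle point to this reaction with a trained classifier, and it reports no path followed from it at a DFT level.

Let us read the two drawings side by side. In the reactant, C6 carries a terminal methylene group and a hydroxyl group, and it is bonded to N7. N7 bears one hydrogen and is bonded to N3, which is double-bonded to the methylene carbon C8. In the product, C6 keeps its methylene and hydroxyl groups and is bonded to N3. So C6-N3 forms and N7-C6 breaks, while the nitrogen-nitrogen bond is drawn on both sides. As drawn, N3 has a formal positive charge in the product and N7, with its one hydrogen, a formal negative charge. The three reacting atoms C6, N7 and N3 make a ring of three atoms at the saddle point, which is what a shift between neighbouring atoms asks for.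

What does one make of that without a computer? The forecaster reasoned that the product separates charge with nothing around to stabilise it. It reasoned that the saddle point should build up much of this separation while a normal carbon-nitrogen single bond is being given up in a three-centre arrangement. The forecaster concluded that the barrier should be large. On the geometry, the forecaster thought that the new bond should be the longer of the two, since the nitrogen receiving the carbon was thought to be turning cationic.

We take the energies before the geometry. For the difference between the two sides the calculation gives a reaction energy of 26.3 kcal/mol in electronic energy at B3LYP-D3/TZVP in the gas phase (between the molecules of the two sides, each as the data set optimised it on its own). For the climb to the three-membered saddle point the calculation gives a 75.3 kcal/mol barrier in electronic energy at B3LYP-D3/TZVP in the gas phase (above the reactant as the data set optimised it on its own). On the barrier: the blind forecast of 52.0 kcal/mol for the barrier in electronic energy at B3LYP-D3/TZVP in the gas phase (above the reactant as the data set optimised it on its own) lies 23.3 kcal/mol under the calculated value. For the back reaction the calculation gives a reverse barrier in electronic energy at B3LYP-D3/TZVP in the gas phase (above the product as the data set optimised it on its own) that comes to 49.0 kcal/mol.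

Now the geometry of the little ring. The calculation places C6-N3 at 1.63 Å and N7-C6 at 1.81 Å at the transition state. The guess that the new bond would be the longer of the two did not hold. On the forming bond: the forecast of 1.90 Å for C6-N3 is 0.27 Å longer than the calculated value. On the breaking bond: the forecast of 1.80 Å for N7-C6 is 0.01 Å shorter than the calculated value and counts as a hit.

How much bonding does C6 have to each nitrogen in that picture? A word on terms: by bond order is meant the Wiberg bond order in the IAO basis, by charge the IAO charge, at B3LYP-D3(BJ)/def2-SVP on the data set's geometries. The calculation gives a C6-N3 bond order of 0.62 at the transition state and an N7-C6 bond order of 0.49. Averaged over the pair, the two forming and breaking bonds have made 60% of their change in bond order on average, and the transition state is late. The imine bond is drawn double on both sides, and for it the calculation gives a C8-N3 bond order of 1.67 at the transition state.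

Where does the charge stand at the saddle point? The calculation gives -0.46 e on N7, 0.35 e on C6 and -0.04 e on N3.

In short: a barrier of 75.3 kcal/mol in electronic energy at B3LYP-D3/TZVP in the gas phase (above the reactant as the data set optimised it on its own); a reaction energy of 26.3 kcal/mol in electronic energy at B3LYP-D3/TZVP in the gas phase (between the molecules of the two sides, each as the data set optimised it on its own).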